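`C[C:5]1=[CH:9][C@@H:11]2[C:2](=O)[O:4][C@H:6]1[CH:10]=[C:3]2c1ccc([N+](=O)[O-])cc1>>C[c:5]1[cH:9][cH:11][c:3](-c2ccc([N+](=O)[O-])cc2)[cH:10][cH:6]1.O=[C:2]=[O:4]`

`C[C:5]1=[CH:9][C@H:11]2[C:2](=O)[O:4][C@@H:6]1[CH:10]=[C:3]2C(F)(F)F>>C[c:5]1[cH:9][cH:11][c:3](C(F)(F)F)[cH:10][cH:6]1.O=[C:2]=[O:4]`

Each of the two reactions drawn here, read from left to right, is a retro-Diels-Alder loss of carbon dioxide from the bicyclic adduct of a 2-pyrone and an alkyne.

A single group separates the two structures: the 4-nitrophenyl member carries a 4-nitrophenyl ring on C3, and the trifluoromethyl member carries a trifluoromethyl group on the same atom, while the rest of the connectivity is the same. In each reactant, three bridges join the bridgehead carbons C11 and C6. One bridge consists of C9 and C5, which share a double bond, with a methyl group on C5. A second consists of C3 and C10, also double bonded. The third is the lactone bridge of C2 and O4, with a carbonyl oxygen on C2. Any two of these bridges make up a six-membered ring.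

Two bonds break in both reactions, C11-C2 and C6-O4, and no bond forms between atoms that were apart. The lactone bridge leaves as carbon dioxide, in which O4-C2 gains double-bond character. The carbons C11, C9, C5, C6, C10 and C3 remain as a benzene ring. C3 belongs to neither breaking bond; it stands next to C11, which loses its bond to C2. The 4-nitrophenyl member gives a biaryl, its methyl-bearing ring linked through C3 to the 4-nitrophenyl ring. The trifluoromethyl member gives a toluene with the trifluoromethyl group on C3, para to the methyl group on C5.

No structure is optimised anew for either level: the geometries are those of B3LYP-D3(BJ)/def2-SVP; no lower barrier is named where the two lie within 1.0 kcal/mol; all barriers here are electronic energies in the gas phase; the zero of both barriers is the reactant at its lowest located minimum.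

The 4-nitrophenyl member comes to a barrier of 14.1 kcal/mol at B3LYP-D3(BJ)/def2-SVP, the trifluoromethyl member to one of 16.1 kcal/mol, a gap of 2.0 kcal/mol with the 4-nitrophenyl member as the lower.

At B3LYP-D3(BJ)/def2-TZVP, the 4-nitrophenyl member has a barrier of 12.6 kcal/mol and the trifluoromethyl member one of 14.5 kcal/mol; the 4-nitrophenyl member's is the lower by 1.9 kcal/mol.

Set against B3LYP-D3(BJ)/def2-SVP, B3LYP-D3(BJ)/def2-TZVP moves the 4-nitrophenyl member's barrier by -1.5 kcal/mol and the trifluoromethyl member's by -1.6 kcal/mol; the trifluoromethyl member's barrier less the 4-nitrophenyl member's makes a gap of +2.0 kcal/mol before the change and of +1.9 kcal/mol after, a move of 0.1 kcal/mol.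

With 329 pairs of 247 reactions of this class counted, a gap moves by 0.2 kcal/mol in the median where a barrier moves by 1.6 kcal/mol (sizes alone), and by 0.3 kcal/mol or less in eight pairs of ten; of the 129 pairs whose gap is called at B3LYP-D3(BJ)/def2-SVP, the order at B3LYP-D3(BJ)/def2-TZVP is the same in 111, the reverse in none and too close to call in 18; the class's count takes in this pair too.

Should a further pair of this class come up, the gap at B3LYP-D3(BJ)/def2-TZVP is usually found within 0.3 kcal/mol of the gap at B3LYP-D3(BJ)/def2-SVP; the barriers themselves move at least twice as far: 1.6 kcal/mol in the median against 0.2 kcal/mol; none of these numbers says how accurate either level is.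

For this pair the gap's move is 0.1 kcal/mol: within the 0.3 kcal/mol that covers eight cases of ten; the order of the two holds, with the 4-nitrophenyl member the lower at B3LYP-D3(BJ)/def2-SVP as at B3LYP-D3(BJ)/def2-TZVP.

How often such an estimate holds was counted on some computed cases of the class; for further cases it may hold less often.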